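The bonds to be made and broken can be read from the reaction as drawn, `[BH3-:8][NH3+:5].C[C:4](C)=[N:1]c1ccccc1F>>[BH2:8][NH2:5].C[CH:4](C)[NH:1]c1ccccc1F`: H5-N1 and H8-C4 form, while H5-N5 and B8-H8 break. As drawn, from left to right, this step is a transfer of two hydrogens from an amine borane to an imine. The amine borane `[BH3-:8][NH3+:5]` consists of one boron and one nitrogen joined to each other, with a formal negative charge on B8 and a formal positive charge on N5. B8 bears three hydrogens, H8 among them, and N5 bears three hydrogens, H5 among them. Neither atom carries any other substituent. In the imine `C[C:4](C)=[N:1]c1ccccc1F`, C4 is double-bonded to N1. C4 bears two methyl groups, N1 bears a benzene ring, and neither atom carries a hydrogen as drawn. That ring has six carbons and one fluorine. Its fluorine-bearing carbon is adjacent to the ring carbon bonded to N1. The two hydrogens that move start on neighbouring atoms and end on neighbouring atoms: H8 passes from B8 to C4, and H5 passes from N5 to N1. C4-N1 drops to a single bond. In the amine `C[CH:4](C)[NH:1]c1ccccc1F`, C4 now bears the former H8 beside its two methyl groups, and N1 now bears the former H5 beside the ring. The other product, `[BH2:8][NH2:5]`, keeps B8 and N5 joined, each with two hydrogens, and carries no formal charges as drawn. The methyl groups, the ring and its fluorine have no bond among those that change. On geometries from B3LYP-D3(BJ)/def2-SVP throughout: electronic energies in the gas phase, with barriers from the separated molecules. The barrier of this step: 4.8 kcal/mol at B3LYP-D3(BJ)/def2-SVP; 10.6 kcal/mol at B3LYP-D3(BJ)/def2-TZVP; the move, +5.8 kcal/mol. Among the 52 steps of its class computed alike the median move is +4.4 kcal/mol; between +4.1 kcal/mol and +5.5 kcal/mol lie eight of ten: this step lies over the upper end of that span. A next step of this class computed alike: its barrier at B3LYP-D3(BJ)/def2-SVP plus the class's median, give or take 1.1 kcal/mol, is what to expect at B3LYP-D3(BJ)/def2-TZVP: it held in eight of ten or more of these steps. On this step itself 4.8 kcal/mol with the median added gives 9.2 kcal/mol, 1.4 kcal/mol from the 10.6 kcal/mol at B3LYP-D3(BJ)/def2-TZVP: outside that allowance; with nothing added the two barriers lie 5.8 kcal/mol apart; this step is one of the 52 steps counted.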